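Problem as set: for the hydrogen shift `N=[C:1]=[C:3](O)[CH2:7]N>>[H]/N=[CH:1]/[C:3](O)=[CH:7]/N`, how high is the barrier above the reactant, and where between the two sides does the transition state stand? Give the answer in the following convention. The RGD1 data set gives the saddle point and the energies: electronic energies at B3LYP-D3/TZVP in the gas phase, each side as the set optimised it. Ours, on the set's geometries, are the bond orders (Wiberg, IAO basis) and the IAO charges, at B3LYP-D3(BJ)/def2-SVP. The set assigned the saddle point to this reaction with a trained classifier, and it reports no path followed from it at a DFT level. In the set the step runs the other way round, from the side told here as the product; the barrier at the set's level is counted from the set's own energies of the saddle point and of the side told here as the reactant.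

Solution, beginning with the drawn structures. In the reactant H7 is bonded to C7, the saturated carbon that also carries the amino group. C7 is bonded to C3, which bears the hydroxyl group, and C3 is double-bonded to C1, which is in turn double-bonded to nitrogen. In the product the former H7 is bonded to C1. So C7-H7 breaks and C1-H7 forms; C3-C1 drops to a single bond and C3-C7 rises to a double bond. The reacting atoms C1, C3, C7 and H7 form a ring of four atoms at the transition state.

What would one guess from that alone? The forecaster reasoned that a hydrogen in so small a ring could not bond well to both carbons at once, so the shift should be costly. It thought that the amino and hydroxyl groups would take some energy off the barrier, but that they would not transform it. For the geometry, the forecaster pictured the hydrogen roughly between the two carbons. It expected H7 to lie slightly closer to C1 than to C7, because it thought the bond to C1 would be the stronger interaction and, mistakenly, that the energy release would pull the geometry toward the product side; by the Hammond postulate, energy release favours a more reactant-like transition state.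

Now the energies. The calculation gives a 47.8 kcal/mol barrier above the reactant. On that number, the blind forecast of 58.0 kcal/mol for the barrier came out 10.2 kcal/mol too high. The balance between the two sides is a -23.0 kcal/mol reaction energy. For the way back the data give a reverse barrier of 70.8 kcal/mol above the product.

Next, where H7 sits. The optimised saddle point has 1.51 Å for C7-H7 and 1.46 Å for C1-H7 at the transition state. For the breaking bond, the forecast of 1.48 Å for C7-H7 came out 0.03 Å too short, which counts as a hit. The forecast of 1.42 Å for C1-H7 came out 0.04 Å too short, which counts as a hit. The bond orders there show a bond order of 0.41 for C7-H7 and a bond order of 0.42 for C1-H7. As shares of the change: C7-H7 has made 56% of its change in bond order, and C1-H7 has made 45% of its change in bond order. The carbon skeleton has a bond order of 1.48 for C3-C1 and a bond order of 1.16 for C3-C7. On the position asked for: on average the two forming and breaking bonds stand at 51% of their change in bond order, and the saddle point is central.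

The answer: a barrier of 47.8 kcal/mol above the reactant at B3LYP-D3/TZVP; a central transition state.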